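Look at the drawing first: `CC/[CH:7]=[N+:4](/C)[CH2-:8].CO[C:6]#[CH:2]>>CC[C@H:7]1[N:4](C)[CH2:8][CH:2]=[C:6]1OC`. The ylide `[CH2-:8]/[N+:4](C)=[CH:7]\CC` has an ethyl group on C7, a methyl group on N4 and a bare methylene end at C8. The alkyne `[CH:2]#[C:6]OC` has a methoxy group on C6 and a hydrogen on C2. In the second reaction the alkyne is `[CH:2]#[C:6]CC`, with an ethyl group on C6 in place of the methoxy group, and nothing else is changed. The two members are named for the group on C6. Two bonds form, C7-C6 and C8-C2, and a five-membered ring closes through N4. The group that varies stands directly on C6, an atom that gains a bond.

The forecaster reasoned that the barrier would depend mostly on how well the alkyne could accept electron density from the ylide. The forecaster judged that an ethyl group would leave the triple bond about where a bare alkyne would have it. The forecaster reasoned that the methoxy oxygen would push electron density into the triple bond and weaken the interaction with the ylide. The forecaster argued that the polarity of the methoxy alkyne would also be mismatched with the ylide along these two new bonds. The forecaster concluded that the ethyl member would have the lower barrier and guessed a size for the gap.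

Unless the sentence names something else, read every energy as electronic energy at ωB97M-V/def2-TZVP on geometries from B3LYP-D3(BJ)/def2-SVP in the gas phase and every barrier as measured from the separated molecules. The blind forecast that the ethyl member would have the lower barrier does not hold: the barrier in electronic energy above the separated molecules at ωB97M-V/def2-TZVP//B3LYP-D3(BJ)/def2-SVP in the gas phase for the methoxy member, 1.2 kcal/mol, is lower than that for the ethyl member, 3.0 kcal/mol. On the size of the gap, the blind forecast of 2.5 kcal/mol for the gap by which the ethyl member would lie below the other, both barriers taken in electronic energy above the separated molecules at ωB97M-V/def2-TZVP//B3LYP-D3(BJ)/def2-SVP in the gas phase, came out 4.3 kcal/mol too large. In the calculation, the barrier in electronic energy above the separated molecules at ωB97M-V/def2-TZVP//B3LYP-D3(BJ)/def2-SVP in the gas phase of the ethyl member lies 1.8 kcal/mol above that of the methoxy member.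

Now the transition states, one bond at a time. The bond orders are of Wiberg's kind, in the IAO basis and the charges are IAO charges, at B3LYP-D3(BJ)/def2-SVP. C7-C6 is the bond that ends on the carbon carrying the varied group, and C8-C2 joins the bare alkyne carbon. At the transition state of the methoxy member, C7-C6 and C8-C2 are about equally far along, and C8-C2 and C7-C6 are about equally far along at the transition state of the ethyl member. How evenly do the two bonds change? The synchronicity at the transition state of the ethyl member, 0.97, is larger than that at the transition state of the methoxy member, 0.89. Where on the path do the two members stand? The transition state is early in both members, and the two members are about the same in the mean share of their change in bond order that the two forming bonds have made, the charge on C7 and the charge on C8, all at the transition state.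

At the end of the step stand the two ring products. The reaction energy in electronic energy between the separate, relaxed molecules of the two sides at ωB97M-V/def2-TZVP//B3LYP-D3(BJ)/def2-SVP in the gas phase for the ethyl member, -84.4 kcal/mol, is higher than that for the methoxy member, -97.5 kcal/mol.

That leaves the alkyne carbons themselves. At the carbon that carries the varied group, the charge on C6 at the transition state of the methoxy member, 0.11 e, is more positive than that at the transition state of the ethyl member, -0.07 e. At the bare end of the alkyne, the charge on C2 at the transition state of the ethyl member, -0.28 e, is more positive than that at the transition state of the methoxy member, -0.38 e. Does the charge on C2 go along with the barrier here?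

In this pair the lower barrier in electronic energy above the separated molecules at ωB97M-V/def2-TZVP//B3LYP-D3(BJ)/def2-SVP in the gas phase goes with the more negative charge on C2 at the transition state.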